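Two groups stand at the reacting atoms in `C[C:6]1=[N:8]C[CH2:7][O:2]1>>C[C:6]([N:8]1C[CH2:7]1)=[O:2]`: a methyl group on C6 and a methylene group between N8 and C7.

The steps of one class all share one pattern of changing bonds between the same elements; in this step a carbon-nitrogen bond forms, a carbon-oxygen bond breaks, a carbon-oxygen single bond becomes a double bond and a carbon-nitrogen double bond becomes a single bond; the members are steps that start from one molecule, taken from two public data sets and computed anew. The class takes in which changing bonds share an atom and leaves out all else in a structure; in size the members go up to 9 non-hydrogen atoms.

The reactant is an oxazoline: a five-membered ring made of C6, N8, the methylene group, C7 and O2. C6 carries the methyl group outside the ring, a double bond to N8 and a single bond to O2. O2 stands between C6 and C7, and C7 is a methylene carbon with two hydrogens. N8 bears no hydrogen and has C6 and the methylene group as its neighbours. The N8-C7 bond forms and the C7-O2 bond breaks. C6-O2 rises to a double bond and C6-N8 drops to a single bond. At the saddle point the reacting atoms C6, O2, C7 and N8 form a ring of four atoms. The product is an amide with a new three-membered ring of N8, C7 and the methylene group; N8 now bears an acetyl group, whose carbonyl oxygen is O2.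

B3LYP-D3(BJ)/def2-SVP, gas phase, for energies, geometries and harmonic frequencies alike; in this class one molecule passes through the saddle point, and both barriers count from the minimum at the reactant end of the path. No vibration is ever at rest; what all of them keep at absolute zero is the zero-point energy, and its change enters the barrier. In electronic energy the barrier is 61.0 kcal/mol, with zero-point energy 58.0 kcal/mol: this step's correction comes to -3.0 kcal/mol. Over 46 counted steps of the class: a median correction of -2.1 kcal/mol, -3.1 kcal/mol to -1.1 kcal/mol for four in five; this step's correction lies inside that range. On a further step of the class take 2.1 kcal/mol off the electronic barrier and keep a margin of 1.0 kcal/mol: that held in at least four of five counted steps. On this step the rule predicts 58.9 kcal/mol, the calculation finds 58.0 kcal/mol, 0.9 kcal/mol away, inside the margin.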